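The nitrone `C=CC[N+:4](=[CH2:2])[O-:6]` carries an allyl group on N4, which bears a formal positive charge; N4 is double-bonded to C2, a methylene end, and single-bonded to O6, which bears a formal negative charge. The alkene `N#C[C:8](C#N)=[CH2:1]` has two cyano groups on C8, which is double-bonded to C1, a second methylene end. The product as drawn is `C=CC[N:4]1[CH2:2][CH2:1][C:8](C#N)(C#N)[O:6]1`. The step drawn here, read from left to right, is a 1,3-dipolar cycloaddition of a nitrone to an alkene. The right side holds one molecule, an isoxazolidine, whose ring of five atoms runs N4, C2, C1, C8, O6 and back to N4. Two bonds are new there: C2-C1 joins the two methylene ends, and O6-C8 joins the oxygen to the carbon that bears the cyano groups. The double bonds of the left side are gone from these atoms: C2-N4 drops to a single bond, and C1-C8 drops to a single bond. Neither formal charge remains on the product side, where N4 is a neutral ring nitrogen with the allyl group outside the ring. C8 has four non-hydrogen neighbours: O6, C1 and the two cyano carbons. Both levels are run on one set of geometries, from B3LYP-D3(BJ)/def2-SVP; the energies are electronic, in the gas phase; reaction energies are differences between the separate, relaxed molecules of the two sides. This step's reaction energy is -28.5 kcal/mol at M06-2X/def2-TZVP and -30.3 kcal/mol at ωB97M-V/def2-TZVP; the shift is -1.8 kcal/mol. For this class (482 counted steps), the shift has a median of -1.6 kcal/mol, eight of ten from -2.5 kcal/mol to -0.8 kcal/mol; this step is among those counted and lies inside that span. For a further step of this class, the reaction energy at ωB97M-V/def2-TZVP is estimated as the one at M06-2X/def2-TZVP less 1.6 kcal/mol, usually to within 0.9 kcal/mol (how far the span above reaches from its median); the margin is on the shift between the two levels alone, not on how accurate either level is. Applied to this step, the rule turns -28.5 kcal/mol into -30.1 kcal/mol (less 1.6 kcal/mol); the value computed at ωB97M-V/def2-TZVP is -30.3 kcal/mol, 0.2 kcal/mol away, inside the margin.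

How often such an estimate holds was counted on some computed cases of the class; for further cases it may hold less often.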